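Begin where the forecaster began, with what it could see: the drawn structures and the bonds that change. What it could not see was any number from the calculation. You get the same view: `CCO[C:6](/[CH:2]=[N:5]/C)=[C:7](\C)[CH3:1]>>CCO/[C:6](=[CH:2]/[NH:5]C)[C:7](C)=[CH2:1]`.

The step drawn here, read from left to right, is a [1,5] sigmatropic shift of hydrogen from a methyl group, cis to the imine carbon and facing the lone pair of nitrogen, to the nitrogen of a 1-azadiene, giving a dienamine.

Read it atom by atom with me. C1 is a methyl carbon on C7, and C7 carries a second methyl group. C7 is double-bonded to C6, which bears the ethoxy group. C6 is joined to C2, and C2 is double-bonded to N5, which carries its own methyl group. What must change? H1-C1 breaks and H1-N5 forms. C1-C7 rises to a double bond, and C6-C2 rises to a double bond. C7-C6 drops to a single bond, and C2-N5 drops to a single bond.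

Now sit in the forecaster's chair. What would you reason from this? The forecaster reasoned that a hydrogen moving through a tight cyclic arrangement would pay for a partly broken carbon-hydrogen bond. The forecaster thought that nitrogen at the receiving end would help, through its lone pair and the polarized imine bond. It argued that the ethoxy donor on C6 should help as well. It reasoned that these features should bring the barrier below that of an all-carbon chain. It guessed one figure for that barrier. The forecaster judged that the two ends of the path should lie close in energy. From that balance the forecaster concluded that the transition state should be central. It expected the moving hydrogen to sit roughly midway between C1 and N5, with a guessed length for each of the two bonds to H1.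

Now for the calculation. Unless the sentence names something else, read every energy as enthalpy at ωB97M-V/def2-TZVP on geometries from B3LYP-D3(BJ)/def2-SVP in the gas phase and every barrier as measured from the minimum at the reactant end of the path.

How far apart do the two ends of the path lie? The calculation separates them by a reaction energy of 5.0 kcal/mol in enthalpy between the minima at the two ends of the path at ωB97M-V/def2-TZVP//B3LYP-D3(BJ)/def2-SVP in the gas phase. At this level, the two ends lie further apart in energy than the forecaster expected.

And how high is the climb between them? Computed, the step has a barrier of 26.9 kcal/mol in enthalpy above the minimum at the reactant end of the path at ωB97M-V/def2-TZVP//B3LYP-D3(BJ)/def2-SVP in the gas phase. The blind forecast of 32.0 kcal/mol for the barrier in enthalpy above the minimum at the reactant end of the path at ωB97M-V/def2-TZVP//B3LYP-D3(BJ)/def2-SVP in the gas phase came out 5.1 kcal/mol too high.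

What about the route between the two ends? The path runs in one stage.

Next, look at the moving hydrogen, starting on the carbon side. The optimised structures have H1-C1 measuring 1.10 Å at the reactant end of the path and H1-C1 measuring 1.42 Å at the transition state. The forecast of 1.40 Å for H1-C1 came out 0.02 Å too short, which counts as a hit.

Cross over to the nitrogen side, and you find H1-N5 measuring 1.02 Å at the product end of the path and H1-N5 measuring 1.30 Å at the transition state. The forecast of 1.35 Å for H1-N5 came out 0.05 Å too long, which counts as a hit.

Lengths are one yardstick, so take up a second one. By bond order is meant the Wiberg bond order in the IAO basis, by charge the IAO charge, at B3LYP-D3(BJ)/def2-SVP.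

What does the chain from C1 to N5 look like on that yardstick? The calculation places C1-C7 with a bond order of 1.32 at the transition state beside C7-C6 with a bond order of 1.40. Toward the nitrogen stand C6-C2 with a bond order of 1.31 and C2-N5 with a bond order of 1.52. Around the hydrogen you read H1-C1 with a bond order of 0.43 and H1-N5 with a bond order of 0.46.

How far has each of those two bonds come? H1-C1 has made 55% of its change in bond order, and H1-N5 has made 51% of its change in bond order. On average the two forming and breaking bonds stand at 53% of their change in bond order, and the structure has a synchronicity of 0.97 at the transition state. The blind forecast that the transition state would be central holds: the transition state is central.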